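A methyl shift: that is what the forecaster thought on seeing the two structures. I set them side by side before I go on. The reactant is `C[C@H](O)C(N)=C=O`, with labels `N[C:6](=[C:3]=O)[C@@H:4](O)[CH3:8]`. The product is `CC(=O)/C(N)=C\O`, with labels `N/[C:6]([C:3](=O)[CH3:8])=[CH:4]/O`.

I read the reactant. The methyl carbon C8 sits on C4. C4 also bears a hydroxyl group and is bonded to C6. C6 bears the amino group and is doubly bonded to C3. C3 is doubly bonded to oxygen. I read the product. C8 sits on C3. So C8-C4 breaks and C8-C3 forms. C3-C6 drops to a single bond. C6-C4 rises to a double bond. The reacting atoms C8, C4, C6 and C3 make a ring of four at the saddle point.

Now the forecast. The forecaster pictured the methyl group going from C4 to C3 with its bonding pair. It reasoned that the hydroxyl oxygen on C4 would push with its lone pair as the methyl group leaves. The forecaster judged that this push should be moderate, since the group is a neutral hydroxyl. It reasoned that the amino group on C6 would make C3 somewhat less ready to take the methyl group, and that this should add slightly to the cost. The forecaster argued that a plain methyl group has no lone pair and no pi system to bridge two carbons, so the transition state should be poorly stabilised. Its guessed barrier followed from these reasons. For the geometry, the forecaster expected the methyl group to bridge C3 and C4 roughly evenly. It expected the breaking bond to be stretched and the forming bond to be the longer of the two. The forecaster thought the product should be much more stable than the reactant, and that this would pull the transition state early. It reasoned that the intrinsic difficulty of the shift would work against that pull, so its guess was a central transition state.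

I turn to the calculation, geometry first. At the saddle point the calculation gives 2.18 Å for C8-C4 and 1.94 Å for C8-C3 at the transition state. For the bond orders I need a convention: charges are IAO charges and bond orders are Wiberg bond orders in the IAO basis, at B3LYP-D3(BJ)/def2-SVP on the data set's geometries. The calculation gives C8-C4 with a bond order of 0.37 at the transition state and C8-C3 with a bond order of 0.50. The two bonds of the backbone come next, with C3-C6 with a bond order of 1.40 and C6-C4 with a bond order of 1.12. On the share of each change: C8-C4 has made 64% of its change in bond order, and C8-C3 has made 50% of its change in bond order. On their mean: the two forming and breaking bonds have made 57% of their change in bond order on average. The charges that the calculation gives are -0.52 e on C8, 0.34 e on C3 and 0.21 e on C4.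

Now I need energies. The convention: the level is B3LYP-D3/TZVP in the gas phase and the energies are given in electronic energy, unless something else is named; a barrier is counted from the reactant as the data set optimised it on its own. The RGD1 data set reports no path followed from this saddle point at a DFT level; it assigned the saddle point to this reaction with a trained classifier; the energies, at B3LYP-D3/TZVP, are the set's own, and the bond orders and charges are ours, at B3LYP-D3(BJ)/def2-SVP on the set's geometries. The data set lists this step in the opposite direction: the side told here as the reactant is the one that it lists as the product, and the barrier told here is counted from the data set's own energies of the saddle point and of that side. The calculation gives a 63.9 kcal/mol barrier in electronic energy at B3LYP-D3/TZVP in the gas phase (above the reactant as the data set optimised it on its own). Between the two sides it gives a reaction energy of -15.0 kcal/mol in electronic energy at B3LYP-D3/TZVP in the gas phase (between the molecules of the two sides, each as the data set optimised it on its own). For the way back it gives a reverse barrier in electronic energy at B3LYP-D3/TZVP in the gas phase (above the product as the data set optimised it on its own) that comes to 79.0 kcal/mol.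

I go through the verdicts one at a time. On the breaking bond: the blind forecast of 1.92 Å for C8-C4 at the transition state is 0.26 Å shorter than the calculated value. On the forming bond: the forecast of 2.10 Å for C8-C3 is 0.16 Å longer than the calculated value. On the position of the saddle point: the blind forecast that the transition state would be central holds: this is a central transition state. On the barrier: the blind forecast of 42.0 kcal/mol for the barrier in electronic energy at B3LYP-D3/TZVP in the gas phase (above the reactant as the data set optimised it on its own) lies 21.9 kcal/mol under the calculated value.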